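One bond has to be made and none has to be broken in the step as drawn, `C/[N:1]=[C:4](\C1CC1)[N-:5][N+:8]#[C:6]c1ccc(Br)cc1>>C[n:1]1[c:4](C2CC2)[n:5][n:8][c:6]1-c1ccc(Br)cc1`: C6-N1 forms. In the reactant, N1 carries a methyl group and is doubly bonded to C4. C4 carries the cyclopropyl group and is singly bonded to N5, which bears the formal negative charge. N5 is joined to N8, which bears the formal positive charge, and N8 is triply bonded to C6, the carbon that carries the bromophenyl ring. The chain from N1 through C4, N5 and N8 to C6 is open, with N1 and C6 as its two ends, so joining them closes a five-membered ring. In a Kekulé drawing of the product, C4-N1 drops to a single bond and N5-C4 rises to a double bond. C6-N8, triple in the reactant, is double there, and both formal charges are gone. As drawn, from left to right, this step is a ring closure of an N-imidoyl nitrile imine to a 4H-1,2,4-triazole.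

The saddle point of this closure and the minima on both sides were optimised at B3LYP-D3(BJ)/def2-SVP; every other level named below is a single point on those geometries. How high is the barrier to the closure of C6-N1, and how far does its value differ from level to level? What reaction energy does each level assign to the step? Here the level is B3LYP-D3(BJ)/def2-SVP in the gas phase, energies are told in electronic energy and a barrier is measured from the reactant at its lowest located minimum, save where something else is named.

Four other levels stand beside the geometry's own, and the shifts come first. The first comparison keeps the functional and replaces the basis set: from B3LYP-D3(BJ)/def2-SVP to B3LYP-D3(BJ)/def2-TZVP//B3LYP-D3(BJ)/def2-SVP the barrier, counted from the reactant at its lowest located minimum, moves by 0.2 kcal/mol: the two values count as about the same; both barriers are in electronic energy in the gas phase. The second comparison keeps the functional again and takes up another basis set: from B3LYP-D3(BJ)/def2-SVP to B3LYP-D3(BJ)/6-31G(d)//B3LYP-D3(BJ)/def2-SVP the barrier, counted from the reactant at its lowest located minimum, moves by 0.9 kcal/mol: the two values count as about the same; both barriers are in electronic energy in the gas phase. The third comparison stays with that basis set and leaves off the dispersion term: from B3LYP-D3(BJ)/def2-SVP to B3LYP/6-31G(d)//B3LYP-D3(BJ)/def2-SVP the barrier, counted from the reactant at its lowest located minimum, moves by 0.5 kcal/mol: the two values count as about the same; both barriers are in electronic energy in the gas phase. The fourth comparison brings in another functional: from B3LYP-D3(BJ)/def2-SVP to ωB97M-V/def2-TZVP//B3LYP-D3(BJ)/def2-SVP the barrier, counted from the reactant at its lowest located minimum, moves by 0.1 kcal/mol: the two values count as about the same; both barriers are in electronic energy in the gas phase.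

Now the barriers themselves, in the same order of levels. The closure of C6-N1 starts from a barrier that comes to 4.4 kcal/mol above the reactant at its lowest located minimum, in electronic energy at B3LYP-D3(BJ)/def2-SVP in the gas phase. The first single point yields a barrier that comes to 4.6 kcal/mol above the reactant at its lowest located minimum, in electronic energy at B3LYP-D3(BJ)/def2-TZVP//B3LYP-D3(BJ)/def2-SVP in the gas phase. Next comes a barrier that comes to 3.5 kcal/mol above the reactant at its lowest located minimum, in electronic energy at B3LYP-D3(BJ)/6-31G(d)//B3LYP-D3(BJ)/def2-SVP in the gas phase. A further single point brings a barrier that comes to 4.9 kcal/mol above the reactant at its lowest located minimum, in electronic energy at B3LYP/6-31G(d)//B3LYP-D3(BJ)/def2-SVP in the gas phase. The series closes with a barrier that comes to 4.3 kcal/mol above the reactant at its lowest located minimum, in electronic energy at ωB97M-V/def2-TZVP//B3LYP-D3(BJ)/def2-SVP in the gas phase.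

Now the reaction energies, in that order again. The step from the open chain to the ring carries a reaction energy of -55.0 kcal/mol between the reactant and the product, each at its lowest located minimum, in electronic energy at B3LYP-D3(BJ)/def2-SVP in the gas phase. The first single point yields a reaction energy of -53.5 kcal/mol between the reactant and the product, each at its lowest located minimum, in electronic energy at B3LYP-D3(BJ)/def2-TZVP//B3LYP-D3(BJ)/def2-SVP in the gas phase. Next comes a reaction energy of -57.2 kcal/mol between the reactant and the product, each at its lowest located minimum, in electronic energy at B3LYP-D3(BJ)/6-31G(d)//B3LYP-D3(BJ)/def2-SVP in the gas phase. A further single point brings a reaction energy of -54.4 kcal/mol between the reactant and the product, each at its lowest located minimum, in electronic energy at B3LYP/6-31G(d)//B3LYP-D3(BJ)/def2-SVP in the gas phase. The series closes with a reaction energy of -63.4 kcal/mol between the reactant and the product, each at its lowest located minimum, in electronic energy at ωB97M-V/def2-TZVP//B3LYP-D3(BJ)/def2-SVP in the gas phase.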